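On seeing `N#C[C:3]1=[C:8](C2CC2)[C@H:9]2O[C@@H:1]1[CH:7]=[CH:2]2>>N#C[c:3]1[c:8](C2CC2)[cH:9]o[cH:1]1.[CH:2]#[CH:7]` the forecaster pictured a furan ring coming free of a bridged skeleton.

I read the drawing the way I would read any bicycle on a whiteboard, atom by atom. The reactant `N#C[C:3]1=[C:8](C2CC2)[C@@H:9]2[CH:2]=[CH:7][C@H:1]1O2` has two bridgehead carbons, C1 and C9, each bearing one hydrogen. Three links run between them. One is the ring oxygen alone. One is the pair C7 and C2, joined by a double bond that carries only hydrogens. The third is the pair C3 and C8, joined by the other double bond, with the cyano group on C3 and the cyclopropyl group on C8. C3 is bonded to C1, and C8 is bonded to C9. The bonds to cut are C9-C2 and C1-C7. Once those two bonds break, C7 and C2 leave as acetylene, `C#C`, and what stays behind is the substituted furan `N#Cc1cocc1C1CC1`. The cyano group and the cyclopropyl ring simply ride along.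

As drawn, from left to right, this step is a retro-Diels-Alder loss of an alkyne from a 7-oxanorbornadiene to a furan.

The forecaster reasoned that the new furan and the opening of the bicycle would pay back only part of what the two lost bonds cost. It expected no large release of energy to help the barrier along. The forecaster thought the cyano group on C3 should ease the step slightly, and that the cyclopropyl group on C8 would be mostly a spectator. From that balance the forecaster guessed a figure for the barrier.

The forecaster assumed the two breaking bonds would behave nearly alike, since they would be equivalent in the parent skeleton and the substituents should add only a slight unevenness. It expected C1-C7 to stay marginally shorter than C9-C2 at the transition state, since negative charge should be better tolerated next to the cyano-bearing C3. The forecaster reasoned that both stretched bonds would end up near one common length, and it guessed a length for each. The forecaster concluded that the furan ring would be only partly formed at that point, and it judged the transition state central.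

Now the energy. Unless something else is named, an energy here is an electronic energy at ωB97M-V/def2-TZVP on geometries from B3LYP-D3(BJ)/def2-SVP in the gas phase, and a barrier is counted from the reactant at its lowest located minimum. For this step the calculation gives a barrier in electronic energy above the reactant at its lowest located minimum at ωB97M-V/def2-TZVP//B3LYP-D3(BJ)/def2-SVP in the gas phase that comes to 43.0 kcal/mol. The blind forecast of 33.0 kcal/mol for the barrier in electronic energy above the reactant at its lowest located minimum at ωB97M-V/def2-TZVP//B3LYP-D3(BJ)/def2-SVP in the gas phase was 10.0 kcal/mol too low. The whole step carries an 18.9 kcal/mol reaction energy in electronic energy between the separate, relaxed molecules of the two sides at ωB97M-V/def2-TZVP//B3LYP-D3(BJ)/def2-SVP in the gas phase.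

Next comes the shape of the path. The path has a single stage.

Back to the two bonds that have to go. The calculation starts from C9-C2 measuring 1.55 Å at the reactant end of the path and C1-C7 measuring 1.55 Å. The optimised transition state has C9-C2 measuring 2.22 Å at the transition state. The forecast of 2.26 Å for C9-C2 was 0.04 Å too long, which counts as a hit. The same structure has C1-C7 measuring 2.11 Å. The forecast of 2.20 Å for C1-C7 was 0.09 Å too long, which counts as a hit.

A chemist also wants to know how much bonding is left in each of these bonds, and what the atoms around them are doing. By bond order is meant the Wiberg bond order in the IAO basis, by charge the IAO charge, at B3LYP-D3(BJ)/def2-SVP. The two bonds on their way out show C9-C2 with a bond order of 0.35 at the transition state and C1-C7 with a bond order of 0.41. Around the furan ring the calculation has C9-C8 with a bond order of 1.30, C3-C1 with a bond order of 1.24 and C8-C3 with a bond order of 1.39. The departing carbons have C7-C2 with a bond order of 2.50.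

Then there is the motion that carries the molecule over the top. The transition state has a single imaginary frequency of 559i cm-1. C9-C2 makes up 44% of the stretching of the two breaking bonds in the imaginary mode, and C1-C7 makes up 56% of the stretching of the two breaking bonds in the imaginary mode.

How far have the two bonds come? C9-C2 stands at 64% of its change in bond order at the transition state, and C1-C7 stands at 58% of its change in bond order. On average the two breaking bonds stand at 61% of their change in bond order. The blind forecast that the transition state would be central does not hold: the transition state is late.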